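`C[N:3]=[N+:8]=[N-:9].C[C:1](C)=[CH2:4]>>C[N:3]1[N:8]=[N:9][CH2:4][C:1]1(C)C`

`Clc1cccc([N:3]=[N+:8]=[N-:9])c1.C[C:1](C)=[CH2:4]>>C[C:1]1(C)[N:3](c2cccc(Cl)c2)[N:8]=[N:9][CH2:4]1`

Each of the two reactions drawn here, read from left to right, is a 1,3-dipolar cycloaddition of an azide to an alkene.

The methyl member and the 3-chlorophenyl member share the same alkene, isobutene, and the same chain of three azide nitrogens. In isobutene, C1 carries two methyl groups and is doubly bonded to the methylene carbon C4. In the azide, N3 is the substituted terminal nitrogen, N8 is the central nitrogen with a formal positive charge, and N9 is the unsubstituted terminal nitrogen with a formal negative charge. Two bonds form in each reaction: N3-C1 joins the substituted azide nitrogen to the alkene carbon bearing the methyl groups, and N9-C4 joins the free azide terminus to the methylene carbon. N3-N8 drops to a single bond, and C1-C4 drops to a single bond. No bond is drawn as breaking. The one group that changes is the substituent on N3: a methyl group in the methyl member and a 3-chlorophenyl group in the 3-chlorophenyl member. This group sits directly on a reacting atom, one that takes up a new bond. Each product is a triazoline, a ring of five atoms running N3, N8, N9, C4, C1, with a double bond between N8 and N9, two methyl groups on C1 and the varied group on N3.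

The energies at both levels rest on the geometries optimised at B3LYP-D3(BJ)/def2-SVP; electronic energy and the gas phase apply to every barrier here; the zero of both barriers is the separated molecules; two barriers that lie 1.0 kcal/mol or less apart count as too close to call. For the methyl member the barrier at B3LYP-D3(BJ)/def2-SVP is 14.8 kcal/mol, for the 3-chlorophenyl member it is 13.0 kcal/mol; the gap is 1.8 kcal/mol, and the lower barrier is the 3-chlorophenyl member's. At B3LYP-D3(BJ)/def2-TZVP the barrier is 19.0 kcal/mol for the methyl member and 16.8 kcal/mol for the 3-chlorophenyl member: the 3-chlorophenyl member has the lower barrier, by 2.2 kcal/mol. The barriers move by +4.2 kcal/mol for the methyl member and by +3.8 kcal/mol for the 3-chlorophenyl member between B3LYP-D3(BJ)/def2-SVP and B3LYP-D3(BJ)/def2-TZVP; taken as the 3-chlorophenyl member's barrier less the methyl member's, the gap is -1.8 kcal/mol at B3LYP-D3(BJ)/def2-SVP and -2.2 kcal/mol at B3LYP-D3(BJ)/def2-TZVP, a move of 0.4 kcal/mol. Among 490 counted pairs that 505 reactions of the class form, the sizes of the moves have these medians: 4.1 kcal/mol for a barrier, 0.5 kcal/mol for a gap; for eight of ten gaps the move is 1.0 kcal/mol or less; of the 278 pairs whose gap is called at B3LYP-D3(BJ)/def2-SVP, the order at B3LYP-D3(BJ)/def2-TZVP is the same in 234, the reverse in none and too close to call in 44; this pair is one of those counted. Where a further pair of the class comes in, carry the gap over from B3LYP-D3(BJ)/def2-SVP to B3LYP-D3(BJ)/def2-TZVP unchanged and allow 1.0 kcal/mol, which covers eight cases of ten; a single barrier is another matter: its median move, 4.1 kcal/mol, is at least twice the gap's, 0.5 kcal/mol; these numbers are on the change of level alone, not on how true either level is. The gap of this pair moves by 0.4 kcal/mol, which lies within the 1.0 kcal/mol that covers eight cases of ten; and the order stands: the lower barrier is the 3-chlorophenyl member's at B3LYP-D3(BJ)/def2-SVP and at B3LYP-D3(BJ)/def2-TZVP.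

How often such an estimate holds was counted on some computed cases of the class; for further cases it may hold less often.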